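`Brc1ccc([C:2](=[O:5])/[CH:9]=[CH:1]\[O:4][SiH3:7])cc1`

A bromophenyl ring and the carbonyl oxygen O5 both sit on C2 in the reaction as drawn, `Brc1ccc([C:2](=[O:5])/[CH:9]=[CH:1]\[O:4][SiH3:7])cc1>>Brc1ccc(/[C:2]([O:5][SiH3:7])=[CH:9]/[CH:1]=[O:4])cc1`. C2 is joined through C9 to C1, and C1 carries O4. C9 and C1 each carry one hydrogen. The silyl group stands on O4 on the left side and on O5 on the right side. On the right side O4 is the oxygen of an aldehyde group on C1. The O5-Si7 bond forms and the O4-Si7 bond breaks. Along the chain, C2-C9 rises to a double bond, C1-O4 rises to a double bond, O5-C2 drops to a single bond and C9-C1 drops to a single bond. As drawn, from left to right, this step is a 1,5-shift of a silyl group between the two oxygens of a silyl enol ether of a 1,3-dicarbonyl compound.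

From these structures one would expect silicon to accept a fifth contact. The forecaster pictured Si7 bridging O4 and O5 in a hypervalent arrangement. On such an associative path O5-Si7 should change earlier than O4-Si7. The forecaster judged the two ends to be close in energy. A bridged silicon that looks symmetric should then place the transition state near the middle of the path. The forecaster expected a single concerted stage with no intermediate. It thought the partial loss of the carbonyl double bond would set the height of the barrier.

For the path, energies are given in electronic energy at B3LYP-D3(BJ)/def2-SVP in the gas phase, unless something else is named, and a barrier is counted from the minimum at the reactant end of the path. Throughout, by bond order is meant the Wiberg bond order in the IAO basis. Attention now goes to Si7 and its two oxygens O4 and O5. 2% into the stretch of the path in which the bonds change, the electronic energy at B3LYP-D3(BJ)/def2-SVP in the gas phase stands at 0.3 kcal/mol above the minimum at the reactant end of the path; O5-Si7 is 2.35 Å long (bond order 0.17), O4-Si7 is 1.74 Å long (0.68).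

Where does the transition state lie? The transition state lies at 59% of the stretch of the path in which the bonds change. As for the position of this saddle point, the blind forecast that the transition state would be central holds: the two forming and breaking bonds have made 50% of their change in bond order at the transition state, on average: by that measure (under 40% early, over 60% late) it is central; where it lies on the way, in per cent of the stretch, is another measure.

Do O5-Si7 and O4-Si7 change together or one after the other? O5-Si7 is half changed at 51% of the stretch of the path in which the bonds change, and O4-Si7 is half changed at 66% of that stretch. The blind forecast that O5-Si7 would change before O4-Si7 along the path has the numbers leaning in its favour: they put O5-Si7 ahead, though not by enough on every measure for a firm call.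

How high is the barrier? The climb comes out as a 5.8 kcal/mol barrier in electronic energy above the minimum at the reactant end of the path at ωB97M-V/def2-TZVP//B3LYP-D3(BJ)/def2-SVP in the gas phase. Beside it stands a 5.5 kcal/mol barrier in electronic energy above the minimum at the reactant end of the path at B3LYP-D3(BJ)/def2-SVP in the gas phase. The blind forecast of 21.0 kcal/mol for the barrier in electronic energy above the minimum at the reactant end of the path at B3LYP-D3(BJ)/def2-SVP in the gas phase lies 15.5 kcal/mol over the calculated value.

At Si7 itself, 59% into the stretch of the path in which the bonds change, the electronic energy at B3LYP-D3(BJ)/def2-SVP in the gas phase stands at 5.5 kcal/mol above the minimum at the reactant end of the path; O5-Si7 is 1.91 Å long (bond order 0.47), O4-Si7 is 1.90 Å long (0.48). The point at 59% of that stretch is not the path's end: its energy stands 4.6 kcal/mol above the minimum at the product end of the path. The calculation gives a 0.9 kcal/mol reaction energy in electronic energy between the minima at the two ends of the path at B3LYP-D3(BJ)/def2-SVP in the gas phase. The blind forecast that the path would run in one stage holds: the path runs in one stage.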